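The forecaster saw only the drawn structures and the list of changing bonds, and it had no number of the calculation before it: `[H]/N=[CH:5]\[NH:7][C:8](C=C)=[CH2:3]>>[H]/N=[CH:5]\[CH2:3]/[C:8](C=C)=[N:7]\[H]`. On the left, C5 carries one hydrogen and a double bond to an imine nitrogen with its own hydrogen, and it is singly bonded to N7. N7 carries one hydrogen and is bonded to C8. C8 bears a vinyl group and a double bond to the methylene end C3. On the right, C5 is bonded to C3 and has lost its link to N7. The C3-C5 bond forms and the C5-N7 bond breaks. C8-N7 rises to a double bond, and C3-C8 drops to a single bond. The vinyl group and the imine unit on C5 pass through the step with their drawn bonds unchanged, and the hydrogen on N7 stays on that atom.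

The forecaster pictured C5 moving across the three-atom frame N7-C8-C3. It pictured a transition state with a ring of four atoms and C5 partly bonded to both N7 and C3. The forecaster reasoned that this migration of a single atom would have no easy route under orbital symmetry. The forecaster judged that a charge-separated alternative would also be poorly stabilized. It thought the vinyl group on C8 and the lone pair of the imine nitrogen on C5 would help a little, but it judged that neither would remove the cost of the four-center geometry. The barrier was expected to carry that cost. The forecaster reasoned that the conjugation lost between the two nitrogens through C5 and the conjugation gained at the new imine on C8 would roughly offset. A step close to balance should have a transition state symmetric in its bonding. C5-N7 should be stretched there and C3-C5 should still be long, both beyond their equilibrium lengths. That balance should place the transition state centrally along the path.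

The next question is the energy. Energies are given in electronic energy at ωB97M-V/def2-TZVP//B3LYP-D3(BJ)/def2-SVP in the gas phase, unless something else is named, and a barrier is counted from the minimum at the reactant end of the path. The overall energy change of the step comes as a reaction energy of 1.9 kcal/mol in electronic energy between the minima at the two ends of the path at ωB97M-V/def2-TZVP//B3LYP-D3(BJ)/def2-SVP in the gas phase. The climb comes out as a barrier of 85.4 kcal/mol in electronic energy above the minimum at the reactant end of the path at ωB97M-V/def2-TZVP//B3LYP-D3(BJ)/def2-SVP in the gas phase. The blind forecast of 41.0 kcal/mol for the barrier in electronic energy above the minimum at the reactant end of the path at ωB97M-V/def2-TZVP//B3LYP-D3(BJ)/def2-SVP in the gas phase lies 44.4 kcal/mol under the calculated value.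

The geometry at the top of the climb comes next. The optimised structure has a single imaginary frequency of 952i cm-1. The path has a single stage. Now the two bonds that carry the migration. The bond that breaks has a C5-N7 distance of 1.38 Å at the reactant end of the path and a C5-N7 distance of 2.07 Å at the transition state. The forecast of 1.90 Å for C5-N7 is 0.17 Å shorter than the calculated value. On the new bond, the calculation locates a C3-C5 distance of 1.52 Å at the product end of the path and a C3-C5 distance of 2.22 Å at the transition state. The forecast of 2.10 Å for C3-C5 is 0.12 Å shorter than the calculated value and counts as a hit.

How far has each bond come? The bond orders are of Wiberg's kind, in the IAO basis and the charges are IAO charges, at B3LYP-D3(BJ)/def2-SVP. The bonds that form and break stand at a C3-C5 bond order of 0.32 at the transition state and a C5-N7 bond order of 0.34. The pair of bonds around C8 stands at a C8-N7 bond order of 1.27 and a C3-C8 bond order of 1.34. Charges on the reacting atoms add to this view. N7 has -0.30 e on N7 at the reactant end of the path and -0.54 e on N7 at the transition state. C5 has 0.12 e on C5 at the reactant end of the path and 0.16 e on C5 at the transition state. C3 has -0.36 e on C3 at the reactant end of the path and -0.41 e on C3 at the transition state. The motion across the top of the climb offers a further measure of the two bonds. Of the stretching of the two forming and breaking bonds in the imaginary mode, C5-N7 makes up 61%. At the transition state, C3-C5 is less advanced than C5-N7. Along the path C5-N7 changes before C3-C5. C3-C5 stands at 30% of its change in bond order at the transition state, and C5-N7 stands at 71% of its change in bond order. The two forming and breaking bonds have made 51% of their change in bond order on average. The blind forecast that the transition state would be central holds: this is a central transition state.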